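Start with the ring of atoms in which the bonds change, and with the reaction that holds it: `COC(=O)[c:9]1[cH:7][cH:4]o[cH:2]1.FC[CH:6]=[O:8]>>COC(=O)[C:9]1=[CH:7][C@@H:4]2O[C@H:2]1[C@H:6](CF)[O:8]2`. The step drawn here, read from left to right, is a hetero-Diels-Alder reaction of a diene with a heterodienophile. At the transition state the reacting atoms form a ring of six atoms with an endo shape: C2, C9, C7 and C4 from the ring that carries the ester group, C6 and O8 from the carbonyl group. Read from the drawing, C2-C6 forms and C4-O8 forms. C9-C7 rises to a double bond, while C2-C9 and C7-C4 drop to single bonds, and C6-O8 drops to a single bond.

A sceptic wants to know what one number for this saddle point can stand for. How high is it, and above what? Which kind of energy is being quoted? What happens to the figure as each term joins the electronic energy? The convention has to come first: unless something else is named, barriers are counted from the separated molecules and given in electronic energy, in the gas phase, at ωB97M-V/def2-TZVP//B3LYP-D3(BJ)/def2-SVP. The calculation finds a barrier that comes to 22.9 kcal/mol in electronic energy above the separated molecules at ωB97M-V/def2-TZVP//B3LYP-D3(BJ)/def2-SVP in the gas phase.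

Zero-point energy is the vibrational energy that molecules keep even in their ground state, which a bare electronic energy leaves out. What does this term do at the saddle point? With it included, the step shows a barrier that comes to 25.2 kcal/mol in electronic energy with zero-point energy above the separated molecules at ωB97M-V/def2-TZVP//B3LYP-D3(BJ)/def2-SVP in the gas phase. Going from electronic energy to electronic energy with zero-point energy at B3LYP-D3(BJ)/def2-SVP in the gas phase raises the barrier, counted from the separated molecules, by 2.3 kcal/mol.

Enthalpy is the next term to ask about, and here the step has a barrier that comes to 24.2 kcal/mol in enthalpy above the separated molecules at ωB97M-V/def2-TZVP//B3LYP-D3(BJ)/def2-SVP in the gas phase. Going from electronic energy to enthalpy at B3LYP-D3(BJ)/def2-SVP in the gas phase raises the barrier, counted from the separated molecules, by 1.3 kcal/mol.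

Free energy needs two further choices spelled out: how the low modes are treated, and which standard state applies. For the harmonic treatment the calculation gives a barrier that comes to 38.6 kcal/mol in free energy (harmonic, 1 atm) above the separated molecules at ωB97M-V/def2-TZVP//B3LYP-D3(BJ)/def2-SVP in the gas phase. Going from electronic energy to free energy (harmonic, 1 atm) at B3LYP-D3(BJ)/def2-SVP in the gas phase raises the barrier, counted from the separated molecules, by 15.7 kcal/mol. What happens with the low modes treated after Grimme? This treatment leaves a barrier that comes to 39.1 kcal/mol in free energy (low modes after Grimme, 1 atm) above the separated molecules at ωB97M-V/def2-TZVP//B3LYP-D3(BJ)/def2-SVP in the gas phase.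

And the standard state? For the harmonic treatment, the other standard state brings a barrier that comes to 36.7 kcal/mol in free energy (harmonic, 1 M) above the separated molecules at ωB97M-V/def2-TZVP//B3LYP-D3(BJ)/def2-SVP in the gas phase. With the low modes after Grimme, the same standard state brings a barrier that comes to 37.2 kcal/mol in free energy (low modes after Grimme, 1 M) above the separated molecules at ωB97M-V/def2-TZVP//B3LYP-D3(BJ)/def2-SVP in the gas phase.

Where does the step lead? The calculation assigns it a reaction energy of 5.9 kcal/mol in electronic energy between the minima at the two ends of the path at ωB97M-V/def2-TZVP//B3LYP-D3(BJ)/def2-SVP in the gas phase. The same path has a reaction energy of 11.6 kcal/mol in electronic energy between the minima at the two ends of the path at B3LYP-D3(BJ)/def2-SVP in the gas phase.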